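How far along its path does the saddle point of this step lie, and where does that stand among steps of its kind?

Start at the reactant end of the path, before any bond has started to change. The step as drawn runs `[BH3-:8][NH3+:6].C/[N:5]=[CH:4]/c1cccc(Cl)c1>>[BH2:8][NH2:6].C[NH:5][CH2:4]c1cccc(Cl)c1`. The step drawn here, read from left to right, is a transfer of two hydrogens from an amine borane to an imine.

Take the amine borane, `[BH3-:8][NH3+:6]`. It has two heavy atoms, boron B8 bonded to nitrogen N6. As drawn, B8 carries a formal negative charge and three hydrogens, one of them H8. N6 carries a formal positive charge and three hydrogens, one of them H6. Each of these two atoms bears hydrogens and its partner atom, and no other group sits on either of them.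

Now the imine, `C/[N:5]=[CH:4]/c1cccc(Cl)c1`. Its reacting atoms are N5 and C4, joined by a double bond. N5 bears a methyl group and carries no hydrogen. C4 bears one hydrogen and a phenyl ring, and that ring carries a chlorine meta to the position where C4 is attached.

With both partners in view, follow the two named hydrogens. H6 sits on N6 at the start and on N5 at the end, so H6-N6 breaks and H6-N5 forms. H8 sits on B8 at the start and on C4 at the end, so B8-H8 breaks and H8-C4 forms. That makes two bonds that form and two that break, all in the same step. Each atom of the imine's double bond receives one hydrogen, and C4-N5 drops to a single bond. The methyl group on N5 and the ring on C4 stay attached as drawn, and neither stands among the bonds that change.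

Now read the product end. In `[BH2:8][NH2:6]`, B8 and N6 each carry two hydrogens and no formal charge. The other product, `C[NH:5][CH2:4]c1cccc(Cl)c1`, is a secondary amine: N5 bears the methyl group, the former H6 and C4, while C4 bears the chlorinated phenyl ring and two hydrogens, the former H8 and the one it had from the start. Those four forming and breaking bonds are the ones whose progress your question concerns.

Energies are electronic, at B3LYP-D3(BJ)/def2-SVP in the gas phase, counted from the complex of the two partners; how far a bond has come means the share made of its change in Wiberg bond order between the path's two ends. The barrier comes to 19.1 kcal/mol, the reaction energy to -18.5 kcal/mol. The saddle point has H6-N5 at 1.27 Å (bond order 0.46), H8-C4 at 1.63 Å (bond order 0.27), H6-N6 at 1.31 Å (bond order 0.45) and B8-H8 at 1.34 Å (bond order 0.64). The 36 steps of its class, computed alike, have a median of 38% for how far the four forming and breaking bonds have come at the saddle point, and eight of ten lie between 36% and 41%; here it is 39% on the mean: this step lies inside that span. These steps split at their median reaction energy, -19.1 kcal/mol: the more downhill half has its saddle points at a median of 38%, the other half at 38%: in this class the two halves do not part clearly; this step is of the less downhill half. Three classes, computed alike and ordered by their median reaction energies, each with that median and, behind it, the median of how far the bonds have come at its saddle points: a 1,3-dipolar cycloaddition of an azomethine ylide to an alkyne, 123 steps: -67.2 kcal/mol, 21%; this step's class, 36 steps: -19.1 kcal/mol, 38%; a [1,5]-sigmatropic shift of a silyl group around a cyclopentadiene ring, 152 steps: +1.4 kcal/mol, 51%.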